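`[CH3:6][OH:9].FC(F)(F)[C:8](c1ccccn1)=[O:1]>>[CH2:6]=[O:9].FC(F)(F)[C@H:8](c1ccccn1)[OH:1]`

`[CH3:6][OH:9].FC(F)(F)[C:8](C1OCCO1)=[O:1]>>[CH2:6]=[O:9].FC(F)(F)[C@H:8](C1OCCO1)[OH:1]`

Taken from left to right as drawn, the one reaction is an uncatalysed transfer of two hydrogens from an alcohol to a carbonyl group and so is the other.

On the left-hand side of both reactions stands methanol, in which C6 bears O9 and H6, and O9 bears H9. Its partner in both is a ketone whose carbonyl carbon C8, double-bonded to O1, carries a trifluoromethyl group. On the right-hand side of both stand formaldehyde, with C6 double-bonded to O9, and a secondary alcohol with its hydroxy group O1 on C8. The right-hand side has two bonds that the left-hand side has not: H6-C8 forms on the carbonyl carbon, and H9-O1 forms on the carbonyl oxygen. Two bonds are gone: H6-C6 breaks and O9-H9 breaks. C6-O9 rises to a double bond, and C8-O1 drops to a single bond. The one group that is changed stands on C8. The 2-pyridyl member has a 2-pyridyl ring there, bonded through the ring carbon next to the ring nitrogen. The 1,3-dioxolan-2-yl member has a 1,3-dioxolan-2-yl ring there, bonded through the ring carbon between the two ring oxygens. On each side of each reaction, this group sits directly on C8, an atom whose bonds change.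

Only the kind of energy changes; level and medium stay B3LYP-D3(BJ)/def2-SVP and the gas phase; the structures of reactants and products were optimised once, at B3LYP-D3(BJ)/def2-SVP, and their harmonic frequencies come from that level too; lower means further towards the negative; at 1.0 kcal/mol or less apart, two reaction energies are too close to call; one definition serves both members: right-hand side less left-hand side, taken between the separate, relaxed molecules of the two sides; in the zero-point-corrected energy each molecule's electronic energy is raised by the zero-point energy of its harmonic vibrations.

Taken in electronic energy, the reaction energy is -3.0 kcal/mol in the 2-pyridyl member's case and -7.0 kcal/mol in the 1,3-dioxolan-2-yl member's: the 1,3-dioxolan-2-yl member is lower in reaction energy by 4.0 kcal/mol.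

In the zero-point-corrected energy the reaction energy of the 2-pyridyl member is -3.5 kcal/mol and that of the 1,3-dioxolan-2-yl member -7.2 kcal/mol: the 1,3-dioxolan-2-yl member is lower in reaction energy by 3.7 kcal/mol.

Run the 1,3-dioxolan-2-yl member's reaction forwards and the 2-pyridyl member's backwards, on paper: the energy of that exchange is the 1,3-dioxolan-2-yl member's reaction energy less the 2-pyridyl member's.

As the kind of energy changes, the 2-pyridyl member's reaction energy shifts by -0.5 kcal/mol, the 1,3-dioxolan-2-yl member's by -0.2 kcal/mol: the difference goes from -4.0 kcal/mol to -3.7 kcal/mol, a change of 0.3 kcal/mol.

For 242 pairs from 215 reactions of the class, a reaction energy shifts by 0.3 kcal/mol in the median, a difference by 0.2 kcal/mol (sizes only); eight in ten differences change by 0.4 kcal/mol at most; a lower member can be named in electronic energy in 153 pairs: in the zero-point-corrected energy the same member is lower in 145, the other in none, and the call is too close in 8; this pair is part of that count.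

For one more pair from the class, the difference in electronic energy serves as the estimate in the zero-point-corrected energy, to within 0.4 kcal/mol eight times out of ten; in 145 of the 153 ranked pairs the lower member stays the same; single reaction energies are shifted more, but less than twice as much: 0.3 kcal/mol against 0.2 kcal/mol in the median; the counts compare one setting with the other and give no verdict on the harmonic treatment.

Carried over unchanged, this pair's difference would be off by 0.3 kcal/mol, within the 0.4 kcal/mol allowed; and the 1,3-dioxolan-2-yl member keeps the lower reaction energy from electronic energy to the zero-point-corrected energy.

How often such an estimate holds was counted on some computed cases of the class; for further cases it may hold less often.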